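Which bonds change in `C[c:6]1[n:8][n:11][cH:10][n:2][n:4]1.CCOC(=O)/[CH:3]=[CH:7]/C>>CCOC(=O)[C@H:3]1[C@@:6]2(C)[N:8]=[N:11][C@H:10]([N:2]=[N:4]2)[C@@H:7]1C`, between which labelled atoms, and what does the step make of its two reactants? In `C[c:6]1[n:8][n:11][cH:10][n:2][n:4]1` a methyl group sits on C6 and a hydrogen on C10, and in `CCOC(=O)/[CH:3]=[CH:7]/C` the ethyl ester group sits on C3 and a methyl group on C7, with one hydrogen on each of these two alkene carbons. As drawn, from left to right, this step is a Diels-Alder reaction of an azine with an alkene. The azine is a six-membered ring of two carbons and four nitrogens. C6 and C10 stand opposite each other in that ring, with N8 and N11 between them on one side and N4 and N2 on the other. The product side holds one molecule, `CCOC(=O)[C@H:3]1[C@@:6]2(C)[N:8]=[N:11][C@H:10]([N:2]=[N:4]2)[C@@H:7]1C`. Two bonds form, C6-C3 and C10-C7, and no bond breaks. C3-C7 drops to a single bond. In the ring of the azine, C6-N4, C6-N8, N2-C10 and N11-C10 each drop to a single bond, while N8-N11 and N4-N2 each rise to a double bond. The product is bicyclic: C6 and C10 are its bridgeheads, linked by three bridges of two atoms each, namely N8 and N11, N4 and N2, and C3 and C7. Each of the four reacting carbons has three neighbours in its reactant and four in the product, and all four are drawn as stereocentres.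

A reaction energy is the difference between the separate, relaxed molecules of the two sides; the energies are electronic, in the gas phase; the geometries come from B3LYP-D3(BJ)/def2-SVP and stay the same at both levels. At B3LYP/def2-SVP this step's reaction energy is -7.0 kcal/mol; at B3LYP-D3(BJ)/def2-SVP it is -18.7 kcal/mol; the shift is -11.7 kcal/mol. Among the 586 steps counted for this class, the median shift is -10.4 kcal/mol, with eight of ten between -12.3 kcal/mol and -8.6 kcal/mol; this step is among those counted and lies inside that span. On a further step of the class, its reaction energy at B3LYP/def2-SVP less 10.4 kcal/mol stands for the one at B3LYP-D3(BJ)/def2-SVP, give or take 1.9 kcal/mol (how far that span reaches from its median); the margin tells how well the one level can stand in for the other in this class, not how accurate either is. For this step the rule yields -7.0 kcal/mol less 10.4 kcal/mol, that is -17.4 kcal/mol; the value computed at B3LYP-D3(BJ)/def2-SVP is -18.7 kcal/mol, 1.3 kcal/mol away, inside the margin.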